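Let us put the step on the board, `CC(C)CC(C)(C)[C:9]#[CH:5].Cl[B:7](Cl)[Cl:8]>>CC(C)CC(C)(C)/[C:9](=[CH:5]/[Cl:8])[B:7](Cl)Cl`, and name the bonds that have to be made and broken. C9-B7 forms, C5-Cl8 forms and B7-Cl8 breaks, all in the same step as drawn, and the link between C9 and C5 is drawn triple on the left and double on the right. C5 is the terminal carbon and keeps its hydrogen. C9 carries the carbon with the two methyl groups. Reading the two sides against each other, Cl8 moves from B7 to C5, and B7 keeps its other two chlorines and ends up bonded to C9.

The step drawn here, read from left to right, is a haloboration of an alkyne, boron and the halogen adding to one side over four centres.

Now the questions for the morning. How high is the barrier of this step? From which starting point do we count it? And what becomes of the number when we keep the geometries and change the method?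

We need a convention here: what follows is electronic energy at ωB97M-V/def2-TZVP on geometries from B3LYP-D3(BJ)/def2-SVP in the gas phase, with each barrier counted from the separated molecules, wherever nothing else is named. For the saddle point of our step, the calculation finds a barrier of 17.0 kcal/mol in electronic energy above the separated molecules at ωB97M-V/def2-TZVP//B3LYP-D3(BJ)/def2-SVP in the gas phase.

The two molecules also form a complex, and that gives us a second starting point. From there we write down a barrier of 21.4 kcal/mol in electronic energy above the complex of the two partners at ωB97M-V/def2-TZVP//B3LYP-D3(BJ)/def2-SVP in the gas phase.

Let us step back for a moment to the level of the geometries, and set the two zeros side by side there. Counted from the complex of the two partners the barrier in electronic energy at B3LYP-D3(BJ)/def2-SVP in the gas phase is 7.0 kcal/mol higher than counted from the separated molecules. Keep basis-set superposition in mind: with a double-zeta basis, partners that sit close use each other's basis functions, so the complex and the saddle point both come out a few kcal/mol too low relative to the separated molecules.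

Next we hold the saddle point and both minima fixed, and ask what each method makes of them. The barrier in electronic energy above the separated molecules in the gas phase, always with the saddle point and the minima on both sides as optimised at B3LYP-D3(BJ)/def2-SVP, comes to 11.7 kcal/mol at B3LYP-D3(BJ)/def2-SVP, 23.2 kcal/mol at B3LYP/6-31G(d), 17.5 kcal/mol at B3LYP-D3(BJ)/def2-TZVP, 14.0 kcal/mol at PBE0-D3(BJ)/def2-TZVP and 17.0 kcal/mol at ωB97M-V/def2-TZVP.

We can mark each shift on the board, one entry at a time. Set against B3LYP-D3(BJ)/def2-SVP, B3LYP/6-31G(d)//B3LYP-D3(BJ)/def2-SVP raises the barrier, counted from the separated molecules, by 11.5 kcal/mol; both barriers are in electronic energy in the gas phase. The next entry is the same comparison with a new method beside it: set against B3LYP-D3(BJ)/def2-SVP, B3LYP-D3(BJ)/def2-TZVP//B3LYP-D3(BJ)/def2-SVP raises the barrier, counted from the separated molecules, by 5.8 kcal/mol; both barriers are in electronic energy in the gas phase. Then comes the third entry: set against B3LYP-D3(BJ)/def2-SVP, PBE0-D3(BJ)/def2-TZVP//B3LYP-D3(BJ)/def2-SVP raises the barrier, counted from the separated molecules, by 2.3 kcal/mol; both barriers are in electronic energy in the gas phase.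

The medium comes last, with two solvents and two continuum models for each. Here the barrier, counted from the separated molecules, falls by 3.4 kcal/mol on the way from the gas phase into a conductor-like polarizable continuum model of acetonitrile, at B3LYP-D3(BJ)/def2-SVP, in electronic energy. With the other model of that solvent, the barrier, counted from the separated molecules, falls by 3.2 kcal/mol on the way from the gas phase into the SMD (solvation model based on density) continuum model of acetonitrile, at B3LYP-D3(BJ)/def2-SVP, in electronic energy. Turning to the second solvent, the barrier, counted from the separated molecules, falls by 1.7 kcal/mol on the way from the gas phase into a conductor-like polarizable continuum model of toluene, at B3LYP-D3(BJ)/def2-SVP, in electronic energy. With its other model, the barrier, counted from the separated molecules, moves by 1.0 kcal/mol on the way from the gas phase into the SMD (solvation model based on density) continuum model of toluene, at B3LYP-D3(BJ)/def2-SVP, in electronic energy: the two values count as about the same.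

Where does the step lead us, then?

The path closes with a reaction energy of -11.5 kcal/mol in electronic energy between the minima at the two ends of the path at B3LYP-D3(BJ)/def2-SVP in the gas phase. It also shows a reaction energy of -10.1 kcal/mol in electronic energy between the minima at the two ends of the path at ωB97M-V/def2-TZVP//B3LYP-D3(BJ)/def2-SVP in the gas phase.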